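At the reactant end of the path stands `[H]/N=C1/C[CH2:9][O:6]1`, a ring of four atoms. The ring oxygen O6 is bonded to the methylene carbon C9, and C9 carries the two hydrogens H9a and H9b. On the other side of O6 sits the ring carbon that bears the imine group. Nothing else in the molecule takes part.

The whole change is written as `[H]/N=C1/C[CH2:9][O:6]1>>[H][H].[H]/N=C1/C[C-:9]=[O+:6]1`. Both hydrogens leave the same carbon. C9-H9a breaks, C9-H9b breaks, and H9a-H9b forms, so the products are dihydrogen, `[H][H]`, and the ring `[H]/N=C1/C[C-:9]=[O+:6]1`, in which C9 is drawn with a negative formal charge and O6 with a positive one. The three reacting atoms C9, H9a and H9b make up a ring of three atoms at the transition state.

Three questions are open. Where do the atoms stand near the start of the stretch in which the bonds change, and what does that arrangement cost? Where on that stretch does the transition state lie, and how high is it? And does the path pass through a resting place on the way?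

Two conventions come before any figure. For the bonding, the charges are IAO charges and the bond orders are of Wiberg's kind, in the IAO basis. For the energies, the level is B3LYP-D3(BJ)/def2-SVP in the gas phase and the energies are given in electronic energy, unless something else is named; a barrier is counted from the minimum at the reactant end of the path.

Now to the start of the stretch, where the thing to look at is the distance between the two hydrogens and the grip of C9 on each of them. In the calculation, 8% into the stretch of the path in which the bonds change, the electronic energy at B3LYP-D3(BJ)/def2-SVP in the gas phase stands at 76.6 kcal/mol above the minimum at the reactant end of the path; H9a-H9b is 1.29 Å long (bond order 0.05), C9-H9a is 1.54 Å long (0.83), C9-H9b is 1.11 Å long (0.87).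

Next comes the question of the summit. The calculation finds that the transition state comes at 38% of the stretch of the path in which the bonds change. As to its character, judged by how far the bond changes have come, the transition state is central.

What of the bonds at that point? One pairing is settled by the calculation: at the transition state, C9-H9b and H9a-H9b are about equally far along.

Does the molecule pause anywhere between reactant and products? According to the calculation, the path runs in one stage.

How high is the summit? The path's own geometry level gives a barrier of 95.2 kcal/mol in electronic energy above the minimum at the reactant end of the path at B3LYP-D3(BJ)/def2-SVP in the gas phase. A second energy evaluation on the same geometries gives a barrier of 98.3 kcal/mol in electronic energy above the minimum at the reactant end of the path at ωB97M-V/def2-TZVP//B3LYP-D3(BJ)/def2-SVP in the gas phase.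

What remains is the far end of the stretch. There the things to look at are the length of the hydrogen-hydrogen bond, the distance of each hydrogen from C9, and the energy of the separating pair. The calculation finds that 99% into the stretch of the path in which the bonds change, the electronic energy at B3LYP-D3(BJ)/def2-SVP in the gas phase stands at 86.2 kcal/mol above the minimum at the reactant end of the path; H9a-H9b is 0.77 Å long (bond order 0.93), C9-H9a is 2.68 Å long (0.06), C9-H9b is 2.05 Å long (0.07).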